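`C[C:1]1=[N:5][C:7](C)=[C:4](C)C1`

Look with me at what the two reactions share. In both you have a five-membered ring holding one nitrogen, N5, with a double bond drawn between C1 and N5 and another between C7 and C4. C1 and C4 each carry a methyl group, and one methylene carbon links them. In both, C1-C4 forms across the ring, so a three-membered ring of C1, C4 and that methylene carbon closes inside the old one. C1-N5 drops to a single bond, C7-C4 drops to a single bond, and C7-N5 rises to a double bond. Here is the reaction of the methyl member: `C[C:1]1=[N:5][C:7](C)=[C:4](C)C1>>C[C:1]12C[C:4]1(C)[C:7](C)=[N:5]2`.

What is changed? Only the group on C7. In `C[C:1]1=[N:5][C:7](C)=[C:4](C)C1` it is a methyl group, in `C[C:1]1=[N:5][C:7](N)=[C:4](C)C1` an amino group. Where does C7 sit? It takes no part in the new bond itself, but it is bonded to C4, one end of that bond, and to N5, and both of its ring bonds change order.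

What does the swap do to the height of the climb? How far has the new bond come at the top? Where does the step end?

Before any energy, the convention: the level is ωB97M-V/def2-TZVP//B3LYP-D3(BJ)/def2-SVP in the gas phase and the energies are given in electronic energy, unless something else is named; a barrier is counted from the minimum at the reactant end of the path. For the climb, the calculation gives that going from the methyl member to the amino member lowers the barrier in electronic energy above the minimum at the reactant end of the path at ωB97M-V/def2-TZVP//B3LYP-D3(BJ)/def2-SVP in the gas phase by 7.9 kcal/mol, from 69.4 kcal/mol to 61.5 kcal/mol.

Now to the transition states, and one word on terms: by bond order is meant the Wiberg bond order in the IAO basis, at B3LYP-D3(BJ)/def2-SVP. C1-C4 is the one bond that is new, and you ask about it at once. How far along is it? The calculation finds that the share of its change in bond order that C1-C4 has made at the transition state of the methyl member, 19%, is smaller than that at the transition state of the amino member, 28%. As for the place of the saddle point on the path, the transition state is early in both members.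

And the end of the step? According to the calculation, the reaction energy in electronic energy between the minima at the two ends of the path at ωB97M-V/def2-TZVP//B3LYP-D3(BJ)/def2-SVP in the gas phase for the methyl member, 42.9 kcal/mol, is higher than that for the amino member, 37.2 kcal/mol.

One look remains, at the level of the geometries themselves. There the calculation gives a 71.9 kcal/mol barrier in electronic energy above the minimum at the reactant end of the path at B3LYP-D3(BJ)/def2-SVP in the gas phase for the methyl member. Beside it stands a 62.5 kcal/mol barrier in electronic energy above the minimum at the reactant end of the path at B3LYP-D3(BJ)/def2-SVP in the gas phase for the amino member.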